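Look at the reaction as drawn, `CS[C:8]([O:6][CH2:4][CH2:9]C)=[S:5]>>C[CH:9]=[CH2:4].CS[C:8](=[O:6])[SH:5]`, and begin with the groups on and next to the reacting atoms. As drawn, from left to right, this step is a Chugaev elimination.

What do you have on the left? A single molecule, `C[CH2:9][CH2:4][O:6][C:8](=[S:5])SC`. At its centre stands C8, and C8 carries three things: a double bond to S5, a single bond to O6, and a second sulfur with a methyl group on it. That second sulfur carries no label, and it stays on C8 on both sides of the arrow. O6 bears a propyl chain, so read that chain atom by atom. C4 is the methylene bonded to O6. Next to it stands C9, a second methylene, which carries H9, one further hydrogen and the end methyl group of the chain. That methyl group stays on C9 on both sides of the arrow, and so does the further hydrogen.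

Which bonds break? Two of them: H9-C9 and C4-O6. Which bond forms? H9-S5, and it joins the hydrogen from C9 to the sulfur that started out doubly bonded to C8.

How many atoms take part? Count them and you have six: H9, C9, C4, O6, C8 and S5. At the saddle point these reacting atoms form a ring of six atoms.

What do you hold on the right? Two molecules. In `[CH2:4]=[CH:9]C`, C9-C4 rises to a double bond. In `CS[C:8](=[O:6])[SH:5]`, O6-C8 rises to a double bond, C8-S5 drops to a single bond, and S5 bears the former H9.

B3LYP-D3(BJ)/def2-SVP, gas phase, for energies, geometries and harmonic frequencies alike; in this class one molecule passes through the saddle point, and both barriers count from the reactant at its lowest located minimum. The energy that vibrations keep at absolute zero, the zero-point energy, differs between starting point and saddle point: that difference is added. In electronic energy 39.6 kcal/mol, with zero-point energy 34.9 kcal/mol: this reaction's correction comes to -4.7 kcal/mol. Over 109 counted reactions of the class: a median of -4.5 kcal/mol, -5.2 kcal/mol to -3.6 kcal/mol for four in five. Taking 4.5 kcal/mol off the electronic barrier of each of these reactions gave the one with zero-point energy to within 0.9 kcal/mol in at least four cases in five: the margin to keep. Here: 39.6 kcal/mol less 4.5 kcal/mol leaves 35.1 kcal/mol, against 34.9 kcal/mol computed: 0.2 kcal/mol apart, inside the margin.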